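Let us begin with the bonds in `C[N+:3](=[CH2:2])[N-:6]C(=O)C(F)(F)F.CC[C:7](C)=[CH2:8]>>CC[C@@:7]1(C)[N:6](C(=O)C(F)(F)F)[N:3](C)[CH2:2][CH2:8]1`: C2-C8 and N6-C7 are the two that form. C2-N3 drops to a single bond, and C8-C7 drops to a single bond. On the left we have N3 with the positive formal charge, a methyl group and its double bond to the methylene carbon C2. N6 beside it holds the negative formal charge and a carbonyl group that bears the trifluoromethyl group. The alkene brings C8 as a methylene end and C7 with a methyl and an ethyl group. Joining the ends gives a five-membered ring of C7, N6, N3, C2 and C8 in the product, and C7 is a stereocentre there.

The step drawn here, read from left to right, is a 1,3-dipolar cycloaddition of an azomethine imine to an alkene.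

We have one saddle point between these two sides, of exo shape, and we found it, with the minima on both sides, by optimising at B3LYP-D3(BJ)/def2-SVP. Every other level we bring in is a single point on those optimised structures. Now the questions for the board. How high is this barrier? How far does its value change when we leave the level of the optimisation for another one? Does the change have the same sign at each level we try? And what becomes of the reaction energy?

Here the level is B3LYP-D3(BJ)/def2-SVP in the gas phase, energies are told in electronic energy and a barrier is measured from the separated molecules, save where something else is named. Let us take the changes before the values themselves, and go through the two other levels in turn. Going from B3LYP-D3(BJ)/def2-SVP to B3LYP/6-31G(d)//B3LYP-D3(BJ)/def2-SVP, in electronic energy in the gas phase, raises the barrier, counted from the separated molecules, by 8.2 kcal/mol. The second level, with another functional name and another basis set in it, is next: going from B3LYP-D3(BJ)/def2-SVP to ωB97X-D/def2-TZVP//B3LYP-D3(BJ)/def2-SVP, in electronic energy in the gas phase, raises the barrier, counted from the separated molecules, by 7.3 kcal/mol. With both changes on the board, we can write down the barriers themselves, in that same order, starting from the level of the optimisation. In the calculation, with the saddle point and the minima on both sides kept as optimised at B3LYP-D3(BJ)/def2-SVP, the barrier in electronic energy above the separated molecules in the gas phase comes to 3.6 kcal/mol at B3LYP-D3(BJ)/def2-SVP, 11.8 kcal/mol at B3LYP/6-31G(d) and 10.9 kcal/mol at ωB97X-D/def2-TZVP.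

One more line belongs on the board, for the passage from the two separate reactants to the ring. The step comes out with a -45.8 kcal/mol reaction energy at B3LYP-D3(BJ)/def2-SVP in the gas phase, in electronic energy, between the separate, relaxed molecules of the two sides. We write beside it a -33.9 kcal/mol reaction energy at B3LYP/6-31G(d)//B3LYP-D3(BJ)/def2-SVP in the gas phase, in electronic energy, between the separate, relaxed molecules of the two sides. Beside those goes a -45.0 kcal/mol reaction energy at ωB97X-D/def2-TZVP//B3LYP-D3(BJ)/def2-SVP in the gas phase, in electronic energy, between the separate, relaxed molecules of the two sides.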